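`[CH:2]#[N+:7][O-:3].CS[CH:8]=[CH2:4]`

What changes in this cycloaddition when the hydrogen on C2 is replaced by a bromo group?

Start with what both reactions share. The partner is the same, `CS[CH:8]=[CH2:4]`: its double bond joins C8, which carries the sulfur, to the methylene end C4. The other molecule offers the chain C2, N7, O3, with a formal positive charge on N7 and a formal negative charge on O3. In both reactions C2-C4 and O3-C8 form, so a five-membered ring closes through C2, N7, O3, C8 and C4. In the same step C4-C8 drops to a single bond and C2-N7 drops to a double bond. For the hydrogen member the whole change is `[CH:2]#[N+:7][O-:3].CS[CH:8]=[CH2:4]>>CS[C@H:8]1[O:3][N:7]=[CH:2][CH2:4]1`.

The one difference sits on C2. The hydrogen member starts from `[CH:2]#[N+:7][O-:3]`, and the bromo member starts from `Br[C:2]#[N+:7][O-:3]`, with a bromine atom on that carbon. C2 is one of the atoms that receives a new bond, so the group stands directly on a reacting atom. It stays there in the ring, as `CS[C@@H]1CC(Br)=NO1` shows.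

So there are things to ask. What does the swap do to the barrier? What do the two new bonds look like at each transition state? Where does each step end?

Energies come in here, and they need a convention: energies are given in electronic energy at ωB97M-V/def2-TZVP//B3LYP-D3(BJ)/def2-SVP in the gas phase, unless something else is named, and a barrier is counted from the separated molecules. Computed for this swap, going from the hydrogen member to the bromo member lowers the barrier in electronic energy above the separated molecules at ωB97M-V/def2-TZVP//B3LYP-D3(BJ)/def2-SVP in the gas phase by 4.3 kcal/mol, from 12.1 kcal/mol to 7.8 kcal/mol. For comparison, the calculation also has that the barrier in electronic energy above the separated molecules at B3LYP-D3(BJ)/def2-SVP in the gas phase for the hydrogen member, 6.6 kcal/mol, is higher than that for the bromo member, 2.1 kcal/mol.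

Now look at the two transition states, one bond at a time. By bond order is meant the Wiberg bond order in the IAO basis, at B3LYP-D3(BJ)/def2-SVP. In the calculation, the transition state is early in both members.

Begin at the atom that carries the change. How long is C2-C4 in each structure, and how far has it come? C2-C4 at the transition state of the bromo member, 2.24 Å, is longer than that bond at the transition state of the hydrogen member, 2.16 Å. The share of its change in bond order that C2-C4 has made at the transition state of the hydrogen member, 32%, is larger than that at the transition state of the bromo member, 26%.

The other new bond joins O3 to C8, at the opposite end of the chain from C2. What does it look like? The optimised structures have O3-C8 measuring 2.61 Å at the transition state of the hydrogen member and O3-C8 measuring 2.64 Å at the transition state of the bromo member. As for its share of the change, the share of its change in bond order that O3-C8 has made at the transition state of the hydrogen member, 17%, and that at the transition state of the bromo member, 14%, are about the same.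

Within the hydrogen member, which new bond has come further? At the transition state of the hydrogen member, C2-C4 is further along than O3-C8.

Both steps end in the ring, and in the calculation the reaction energy in electronic energy between the separate, relaxed molecules of the two sides at ωB97M-V/def2-TZVP//B3LYP-D3(BJ)/def2-SVP in the gas phase for the hydrogen member, -50.5 kcal/mol, is higher than that for the bromo member, -58.9 kcal/mol.

How does the barrier in this pair go with the C2-C4 distance at the transition state?

In this pair the lower barrier in electronic energy above the separated molecules at ωB97M-V/def2-TZVP//B3LYP-D3(BJ)/def2-SVP in the gas phase goes with the longer C2-C4 distance at the transition state.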